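Let us put the step on the board: `C[C@@](Oc1ccccc1)([N@H+:5](Cc1cc(=O)c2c(O)c(O)ccc2o1)Cc1ccccc1O)[O-:9].[nH:6]1[c:4](cccc1)=[O:8]>>c1cccc(c1O)C[N:5]([C@@](Oc1ccccc1)([OH:9])C)Cc1cc(c2c(c(ccc2o1)O)O)=O.c1cc[n:6][c:4]([OH:8])c1`.

On seeing these structures, the forecaster thought that a charge-separated species should be very poorly stabilised in the gas phase. As drawn, N5 carries H5 and a positive charge, and O9 on the same carbon carries a negative charge. On the other partner, N6 carries H6 and C4 carries O8. So O9-H6 and H5-O8 form, while N5-H5 and N6-H6 break.

The forecaster reasoned that the alkoxide should be a strong base and the ammonium a fairly strong acid. The forecaster argued that the pyridone should reach both sites in one cyclic arrangement because the spacing of N6 and O8 should suit that of N5 and O9. It expected a tightly bound reactant with a short distance between N6 and O9 and a stretched N6-H6 bond. The forecaster concluded that the barrier should be easy to climb. It reasoned that free energy corrections might shrink the barrier further because the proton modes lost at the transition state should lower the zero-point contribution.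

The forecaster thought that the alkoxide would drive the motion of H6. It reasoned that the strong basicity of O9 and the short distance to N6 should decide where H6 sits at the transition state. It pictured H6 near the midpoint between N6 and O9, slightly closer to N6.

In kind, the step is a proton relay by way of 2-pyridone which converts a zwitterionic tetrahedral adduct into the neutral form.

We turn to the calculation: barriers start from the minimum at the start of the path, as gas-phase free energy (298 K, 1 atm, low modes after Grimme); at the start of the path the molecules form one complex. Both energies and geometries were computed with OrbMol v2 (a neural network potential).

The climb comes out as a barrier of 1.7 kcal/mol. The blind forecast of 3.0 kcal/mol for the barrier ended up 1.3 kcal/mol too high. The start is one located arrangement of the partners, in one conformer, which need not be the lowest.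

Then we ask for the balance of the step, and the computation gives a reaction energy of -2.3 kcal/mol between the two end minima, where the products remain together as one complex.

Now the geometry, and the proton that N5 gives up. We look at H5 with N5-H5 measuring 1.05 Å at the path's start. Against that stands an N5-H5 distance of 1.13 Å at the saddle, beside an H5-O8 separation of 1.41 Å in the transition state. For comparison we write down an H5-O8 distance of 1.00 Å in the path's last minimum.

We also want bond orders: the Wiberg bond orders stem from GFN2-xTB. On the board go N5-H5 with a bond order of 0.64 at the saddle point and H5-O8 with a bond order of 0.25. The carbon-oxygen bond of the pyridone appears as O8-C4 with a bond order of 1.35. H6 gets the same treatment, with N6-H6 with a bond order of 0.37 and O9-H6 with a bond order of 0.50.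

Now the lengths around H6. The bond to N6 shows an N6-H6 separation of 1.05 Å in the path's first minimum and an N6-H6 distance of 1.34 Å in the transition structure. The forecast of 1.22 Å for N6-H6 proved 0.12 Å too short.

Turning to O9, we find O9-H6 at 1.16 Å at the transition state. The forecast of 1.28 Å for O9-H6 came out 0.12 Å too long. The potential stands in for ωB97M-V with def2-TZVPD. A fit to DFT on related steps lowered the energy of the saddle point by three tenths of a kcal/mol. A hydrogen bond that is not drawn joins a hydroxyl hydrogen of the substrate to O9 at all three points.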